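What barrier does the step `C[C:5](=[CH2:6])[O:8][CH2:2]/[CH:3]=[CH:9]/c1cccc(F)c1>>C[C:5]([CH2:6][C@H:9](c1cccc(F)c1)[CH:3]=[CH2:2])=[O:8]` have, and what does its transition state look like?

The forecaster pictured one concerted cyclic motion of six atoms. As drawn, from left to right, this step is a Claisen-type [3,3]-sigmatropic rearrangement of an allyl vinyl or allyl aryl ether, sulfide or amine.

The structures give the frame for the answer. In the reactant, O8 links C5 to C2. C5 carries a methyl group and is double-bonded to the methylene end C6. C2 is a methylene group joined to C3, and C3 is double-bonded to C9. C9 bears the aryl ring, whose fluorine stands in the meta position. The chain C6, C5, O8, C2, C3, C9 holds six atoms, and its two ends are the atoms that must meet. In the product, C6-C9 forms and O8-C2 breaks. C5-O8 rises to a double bond and C2-C3 rises to a double bond, while C6-C5 drops to a single bond and C3-C9 drops to a single bond. The result is a ketone at C5, and C9 is now a stereocentre carrying the aryl ring and a vinyl group.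

The forecaster argued that the methyl group on C5 would help the carbonyl group to form and would lower the barrier a little. It reasoned that the aryl ring on C9 would lose its conjugation with the double bond to C3 as C9 became tetrahedral. That loss should cost something. The same ring should stabilize the partial charge and radical-like character expected at C9. The forecaster judged that the fluorine would change this only marginally. The forecaster concluded that these effects would roughly cancel. For the geometry, the forecaster expected a loose cyclic transition state. The breaking bond O8-C2 should be clearly stretched, and the forming bond C6-C9 should still be long. Both changes were expected to be partway along, so the forecaster concluded that the transition state would be central.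

Now the calculation, beginning with the geometry. The saddle point has a single imaginary frequency of 415i cm-1, and the path runs in one stage. Its six ring atoms lie roughly as in the chair form of cyclohexane. The new bond closes the path with a C6-C9 distance of 1.55 Å at the product end of the path, and the optimised saddle point has a C6-C9 distance of 2.36 Å at the transition state. The forecast of 2.25 Å for C6-C9 turned out 0.11 Å too short, which counts as a hit. The carbon-oxygen bond opens the path with an O8-C2 distance of 1.42 Å at the reactant end of the path, and the same saddle point has an O8-C2 distance of 1.96 Å at the transition state. The forecast of 1.95 Å for O8-C2 turned out 0.01 Å too short, which counts as a hit.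

The next question is how far each bond has come. By bond order is meant the Wiberg bond order in the IAO basis, by charge the IAO charge, at B3LYP-D3(BJ)/def2-SVP. The two bonds that form and break carry C6-C9 with a bond order of 0.30 at the transition state and O8-C2 with a bond order of 0.40. Next come C5-O8 with a bond order of 1.38 and C2-C3 with a bond order of 1.43. Then come C6-C5 with a bond order of 1.47 and C3-C9 with a bond order of 1.45. C6-C9 has made 31% of its change in bond order, and O8-C2 has made 58% of its change in bond order. On average the two forming and breaking bonds stand at 44% of their change in bond order. Beside these stands a synchronicity of 0.69 at the transition state. The blind forecast that the transition state would be central holds: this is a central transition state.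

Along the path C6-C9 lags behind O8-C2. C6-C9 makes up 43% of the stretching of the two forming and breaking bonds in the imaginary mode, and O8-C2 makes up 57% of the stretching of the two forming and breaking bonds in the imaginary mode. For the two atoms of the breaking bond, the path opens with a charge of -0.35 e on O8 at the reactant end of the path and a charge of -0.04 e on C2. The saddle point has a charge of -0.43 e on O8 at the transition state and a charge of -0.13 e on C2.

That leaves the energies. Energies are given in free energy (harmonic, 1 M) at ωB97M-V/def2-TZVP//B3LYP-D3(BJ)/def2-SVP in the gas phase and a barrier is counted from the reactant at its lowest located minimum, unless something else is named. Between the two ends of the step stands a -17.3 kcal/mol reaction energy at ωB97M-V/def2-TZVP//B3LYP-D3(BJ)/def2-SVP in the gas phase, in free energy (harmonic, 1 M), between the reactant and the product, each at its lowest located minimum. Level after level on the same structures (the saddle point and the minima on both sides, from B3LYP-D3(BJ)/def2-SVP), the barrier in free energy (harmonic, 1 M) above the reactant at its lowest located minimum in the gas phase reads 27.2 kcal/mol at B3LYP-D3(BJ)/def2-SVP, 30.0 kcal/mol at B3LYP/6-31G(d), 28.9 kcal/mol at PBE0-D3(BJ)/def2-TZVP, 31.1 kcal/mol at ωB97X-D/6-311+G(d,p) and 32.4 kcal/mol at ωB97M-V/def2-TZVP. The blind forecast of 27.0 kcal/mol for the barrier in free energy (harmonic, 1 M) above the reactant at its lowest located minimum at ωB97M-V/def2-TZVP//B3LYP-D3(BJ)/def2-SVP in the gas phase turned out 5.4 kcal/mol too low.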